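The oxazol-2-yl member: `[CH2:5]=[S+:7][O-:3].C[C:8](C)=[CH:9]c1ncco1>>C[C:8]1(C)[O:3][S:7][CH2:5][C@@H:9]1c1ncco1`. The formyl member: `[CH2:5]=[S+:7][O-:3].C[C:8](C)=[CH:9]C=O>>C[C:8]1(C)[O:3][S:7][CH2:5][C@@H:9]1C=O`. As drawn, from left to right, either reaction is a 1,3-dipolar cycloaddition of a sulfine (a thiocarbonyl oxide) to an alkene.

The single change between the two structures is the group on C9 of the alkene. The oxazol-2-yl member carries there a five-membered ring with one oxygen and one nitrogen, attached through the ring carbon that lies between those two atoms; the formyl member carries an aldehyde carbonyl group, attached through its carbon. The sulfine is the same molecule in both reactions: a methylene carbon, C5, is double-bonded to the sulfur S7, which bears the positive formal charge and is bonded to O3, which bears the negative one. In each alkene, C8 holds two methyl groups, and C9 holds one hydrogen beside the varied group. Two bonds form, C5-C9 and O3-C8, and no bond breaks outright; C5-S7 drops to a single bond, and so does C9-C8. The varied group is attached directly to C9, an atom of the new C5-C9 bond. Each product is a neutral ring of five atoms, in the sequence C8, O3, S7, C5, C9, with the two methyl groups on C8 and the oxazol-2-yl or formyl group on C9, which is now a stereocentre.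

Both levels are asked on one set of geometries, optimised at B3LYP-D3(BJ)/def2-SVP; every barrier below is an electronic energy in the gas phase; the zero of both barriers is the separated molecules; no lower barrier is named where the two lie within 1.0 kcal/mol. At B3LYP-D3(BJ)/def2-SVP the barrier is 8.6 kcal/mol for the oxazol-2-yl member and 6.4 kcal/mol for the formyl member; the formyl member's is the lower by 2.2 kcal/mol. At ωB97M-V/def2-TZVP the calculation gives 18.5 kcal/mol for the oxazol-2-yl member and 16.4 kcal/mol for the formyl member; the formyl member's is the lower by 2.1 kcal/mol. Set against B3LYP-D3(BJ)/def2-SVP, ωB97M-V/def2-TZVP moves the oxazol-2-yl member's barrier by +9.9 kcal/mol and the formyl member's by +10.0 kcal/mol; taken as the formyl member's barrier less the oxazol-2-yl member's, the gap is -2.2 kcal/mol at B3LYP-D3(BJ)/def2-SVP and -2.1 kcal/mol at ωB97M-V/def2-TZVP, a move of 0.1 kcal/mol. Taking the counted pairs of the class together, 436 pairs of 356 reactions, barriers move by 11.6 kcal/mol in the median, gaps by 0.7 kcal/mol, each taken without its sign; in eight of ten pairs the gap moves by 1.1 kcal/mol at most; 297 of the pairs have a gap that is called at B3LYP-D3(BJ)/def2-SVP: at ωB97M-V/def2-TZVP the order is kept in 249 of these, turned round in none and too close to call in 48; the count holds this pair too. If a further pair of this class is in question, the gap at ωB97M-V/def2-TZVP is usually found within 1.1 kcal/mol of the gap at B3LYP-D3(BJ)/def2-SVP; the barriers themselves move at least twice as far: 11.6 kcal/mol in the median against 0.7 kcal/mol; how true either level is lies outside these numbers. With 0.1 kcal/mol, the move of this pair's gap lies within the 1.1 kcal/mol that eight of ten keep; the order of the two holds, with the formyl member the lower at B3LYP-D3(BJ)/def2-SVP as at ωB97M-V/def2-TZVP.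

How often such an estimate holds was counted on some computed cases of the class; for further cases it may hold less often.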